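`[CH2:3]=[S+:6][O-:4].C[C:5]#[C:8]C(F)(F)F`

Start with what stays the same in both reactions. One partner is `[CH2:3]=[S+:6][O-:4]`, with its chain of C3, S6 and O4. The other is an alkyne, and its triple bond C5-C8 carries a methyl group on C5. In both reactions C3-C8 forms and O4-C5 forms, and the five atoms C3, S6, O4, C5 and C8 close into a ring. Written out for the trifluoromethyl member, the step is `[CH2:3]=[S+:6][O-:4].C[C:5]#[C:8]C(F)(F)F>>C[C:5]1=[C:8](C(F)(F)F)[CH2:3][S:6][O:4]1`.

What changes? Just the group on C8: you compare the trifluoromethyl member, `C[C:5]#[C:8]C(F)(F)F`, with the oxazol-2-yl member, `C[C:5]#[C:8]c1ncco1`. Notice where that group sits: directly on C8, an atom that gains a bond in this step. That leaves you with three questions. What happens to the barrier? What happens at the transition state, bond by bond? And where does each reaction end?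

Before any energy, you need the convention. The level is ωB97M-V/def2-TZVP//B3LYP-D3(BJ)/def2-SVP in the gas phase and the energies are given in electronic energy, unless something else is named; a barrier is counted from the complex of the two partners.

So, the barrier. From the trifluoromethyl member to the oxazol-2-yl member the barrier in electronic energy above the complex of the two partners at ωB97M-V/def2-TZVP//B3LYP-D3(BJ)/def2-SVP in the gas phase goes up by 1.3 kcal/mol, from 23.0 kcal/mol to 24.3 kcal/mol.

Now open up the two transition states. In both members the reacting atoms form a ring of five atoms. The bond orders are of Wiberg's kind, in the IAO basis and the charges are IAO charges, at B3LYP-D3(BJ)/def2-SVP. Where on the path does the saddle point sit? The transition state is early in both members.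

Take C3-C8 next, the new bond at the carbon bearing the group, and then O4-C5 at its neighbour. How far has each come, and what charges do you find around them? The two members are about the same in the share of its change in bond order that C3-C8 has made, the share of its change in bond order that O4-C5 has made, the charge on C3, the charge on O4 and the charge on C5, all at the transition state.

And C8 itself, the atom that carries the group? The charge on C8 at the transition state of the trifluoromethyl member, -0.16 e, is more negative than that at the transition state of the oxazol-2-yl member, -0.12 e.

Where does the step end? The reaction energy in electronic energy between the minima at the two ends of the path at ωB97M-V/def2-TZVP//B3LYP-D3(BJ)/def2-SVP in the gas phase for the trifluoromethyl member, -52.3 kcal/mol, and that for the oxazol-2-yl member, -51.4 kcal/mol, are about the same.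

One more look at the barriers, this time with the method used for the geometries. How far does the effect hang on the method? Set these two values beside the pair you have already seen. The trifluoromethyl member has a barrier of 16.1 kcal/mol in electronic energy above the complex of the two partners at B3LYP-D3(BJ)/def2-SVP in the gas phase for the trifluoromethyl member. The oxazol-2-yl member has a barrier of 18.2 kcal/mol in electronic energy above the complex of the two partners at B3LYP-D3(BJ)/def2-SVP in the gas phase for the oxazol-2-yl member.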